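What has to happen in this step, and how far does its barrier depend on the kind of calculation? In `O=C1CC[N+:4](=[CH2:3])[N-:5]1.Fc1cccc([C:8]#[CH:9])c1>>O=C1CC[N:4]2[CH2:3][C:8](c3cccc(F)c3)=[CH:9][N:5]12` the bonds to be made are C3-C8 and N5-C9. None is drawn as broken outright: C3-N4 drops to a single bond, and C8-C9, a triple bond in the alkyne, becomes a double bond. The step drawn here, read from left to right, is a 1,3-dipolar cycloaddition of an azomethine imine to an alkyne.

Start with the azomethine imine, `[CH2:3]=[N+:4]1CCC(=O)[N-:5]1`. Its five-membered ring holds N4, N5, a carbonyl carbon and two methylene carbons. N5 carries the formal negative charge and is bonded to the carbonyl carbon. N4 carries the formal positive charge, and outside the ring it holds C3, a methylene carbon with two hydrogens. The alkyne, `[CH:9]#[C:8]c1cccc(F)c1`, is terminal: C9 bears one hydrogen, and C8 bears a phenyl ring with a fluorine atom in the meta position.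

The product, `O=C1CC[N:4]2[CH2:3][C:8](c3cccc(F)c3)=[CH:9][N:5]12`, has a new five-membered ring of N4, C3, C8, C9 and N5, fused to the old ring at the two nitrogens. In it C3 is a methylene carbon between N4 and C8, C8 holds the aryl group at one end of the new double bond, C9 holds its hydrogen at the other end and is bonded to N5, and both nitrogens are uncharged as drawn.

Gas phase, electronic energies, barriers from the separated molecules; the geometries come from B3LYP-D3(BJ)/def2-SVP. 6.3 kcal/mol at B3LYP-D3(BJ)/def2-SVP, 10.5 kcal/mol at B3LYP-D3(BJ)/def2-TZVP: this step's barrier moves by +4.2 kcal/mol between the two. Over 392 steps of the class, computed alike, that change has a median of +4.2 kcal/mol; its middle eight tenths run from +3.2 kcal/mol to +5.2 kcal/mol: this step lies inside that span. Take the barrier at B3LYP-D3(BJ)/def2-SVP of a next step computed alike and add the median of its class; the barrier at B3LYP-D3(BJ)/def2-TZVP should lie within 1.0 kcal/mol of that: eight of ten or more of the counted steps lay inside. If nothing is added, this step's barrier at B3LYP-D3(BJ)/def2-SVP is 4.2 kcal/mol off the one at B3LYP-D3(BJ)/def2-TZVP; adding the median gives 10.5 kcal/mol and leaves 0.0 kcal/mol: within the allowance. This step is one of the 392 steps counted.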